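Start with the drawing, and look at what sits on the atoms that react: `c1cc(-c2ncco2)cc([C:9]2=[CH:2][C:8](=[O:4])[C:7](=[O:1])[O:3]2)c1>>c1cc(-c2ncco2)cc([C:9]([CH:2]=[C:8]=[O:4])=[O:3])c1.[C-:7]#[O+:1]`. As drawn, from left to right, this step is a loss of carbon monoxide from a furan-2,3-dione to an alpha-oxoketene.

What sits on the reacting atoms? C9 carries a benzene ring, and that benzene ring carries an oxazole ring at the position meta to C9, joined through the carbon between the oxazole's nitrogen and oxygen. Next to C9 stands C2, which bears one hydrogen.

Now look at the ring that opens. You can count five atoms in it: C9, C2, C8, C7 and O3. C9 and C2 share its one carbon-carbon double bond. C8 and C7 are neighbouring carbonyl carbons, C8 bearing O4 and C7 bearing O1. O3 is the ring oxygen, bonded to both C7 and C9.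

Which bonds have to go? Two bonds break, O3-C7 and C7-C8, and you will notice that both belong to C7. That takes C7 out of the ring with O1 still on it, and the pair leaves as carbon monoxide. C7-O1 rises to a triple bond, drawn with a formal negative charge on C7 and a formal positive charge on O1.

And what is new in the other product? It is an open chain. O3-C9 rises to a double bond, and O3 is now a ketone oxygen on C9, beside the benzene ring. C2-C9 drops to a single bond and C8-C2 rises to a double bond, and C8 now completes the ketene unit with O4. The benzene and oxazole rings are untouched in the drawing.

The geometries come from B3LYP-D3(BJ)/def2-SVP; the barriers, electronic energies in the gas phase, count from the reactant at its lowest located minimum. This step's barrier reads 28.4 kcal/mol at B3LYP/def2-SVP and 28.1 kcal/mol at B3LYP-D3(BJ)/def2-SVP, a move by -0.3 kcal/mol. Over 219 steps of the class, computed alike, that change has a median of -0.5 kcal/mol; its middle eight tenths run from -1.0 kcal/mol to -0.2 kcal/mol: this step lies inside that span. The class's median move, -0.5 kcal/mol, is small: what counts on a next step of this class computed alike is the allowance: the barrier at B3LYP/def2-SVP with the median added came within 0.5 kcal/mol of the barrier at B3LYP-D3(BJ)/def2-SVP in eight of ten or more of these steps. This step's own sum, 27.9 kcal/mol, misses its barrier at B3LYP-D3(BJ)/def2-SVP by 0.2 kcal/mol: within the allowance.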